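The step under discussion is drawn as `Clc1ccc(c(Cl)c1)[C@]1(C[CH2:8][C@@H](O1)COc1ccc(cc1)N1CCN(C(C)C)CC1)Cn1cncn1.[O:5][N:1]1C(c2c(cccc2)C1=O)=O>>c1c(Cl)ccc(c1Cl)[C@@]1(Cn2cncn2)C[CH:8][C@@H](O1)COc1ccc(N2CCN(C(C)C)CC2)cc1.c12C(=O)[N:1](C(=O)c2cccc1)[OH:5]`. On the left, C8 is a methylene carbon in a five-membered ring that holds one oxygen atom, and H8 is one of its two hydrogens. One neighbour of C8 is the ring carbon bonded to the ring oxygen and bearing the aryloxymethyl side chain, whose aryl group carries a piperazine. The other neighbour is a second ring methylene, joined in turn to the ring carbon that bears the dichlorophenyl group and the triazolylmethyl group. In the partner, O5 sits on N1, and N1 is flanked by the two carbonyl groups of the phthalimide oxyl.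

This is a hydrogen atom transfer to the phthalimide N-oxyl radical.

As drawn, the C8-H8 bond breaks and the H8-O5 bond forms, which leaves a radical centre at C8 in the ring and a hydroxy group on N1. Two questions are open. How far does H8 stand from C8 and from O5 at the saddle point, and what becomes of N1-O5, drawn as a single bond on both sides?

On the carbon side the calculation finds a C8-H8 separation of 1.09 Å at the start of the path, beside a C8-H8 length of 1.34 Å in the transition structure. On the oxygen side the optimised structures show H8-O5 of length 1.19 Å at the transition state, beside H8-O5 at 0.99 Å in the path's last minimum. Within the phthalimide unit, the geometries have an N1-O5 separation of 1.25 Å at the start of the path, an N1-O5 distance of 1.33 Å in the transition structure and an N1-O5 distance of 1.36 Å at the path's product end.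

How large is the barrier, and where does the step finish? Turning to the energies, numbers mean gas-phase free energy (low modes treated after Grimme, 1 atm and 298 K), counted from the complex of both partners. Behind energies and coordinates stands the neural network potential OrbMol v2. The potential imitates ωB97M-V with def2-TZVPD. Every electronic energy includes a correction from a small network trained on similar steps at the potential's target DFT level. The step has an activation barrier of 25.0 kcal/mol. The same step has an energy change of 13.0 kcal/mol from the first minimum to the last, where the products stay together as one complex. The start is one located arrangement of the partners, in one conformer, which need not be the lowest. The drawing leaves out a hydrogen bond from the former H8 to a ring nitrogen (five bonds from C8), present at the end. The correction enters the electronic energy only, and the thermal terms are the potential's own.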